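In `[H]/N=C1\[O:7][CH2:2][C@@:6]12CN2>>[H]/N=C(\[O+:7]=[CH-:2])[C@H:6]1CN1` the bonds to be made and broken are these: C6-H2 forms, C2-H2 breaks and C2-C6 breaks. What changes in this step is this: a carbon-hydrogen bond forms, a carbon-carbon bond breaks, a carbon-hydrogen bond breaks and a carbon-oxygen single bond becomes a double bond; the class of this step holds steps that start from one molecule, taken from two public data sets and computed anew, that share one pattern of such changes with it. The class takes in which changing bonds share an atom and leaves out all else in a structure; in size the members go up to 10 non-hydrogen atoms. The reactant `[H]/N=C1\[O:7][CH2:2][C@@:6]12CN2` is a spiro compound with C6 as the shared atom. One ring is four-membered and consists of C6, C2, O7 and an imine carbon, which carries an exocyclic imino group. The other ring is three-membered and consists of C6, a methylene carbon and a nitrogen that bears one hydrogen. C2 is a methylene carbon between O7 and C6, and it bears H2 and a second hydrogen. C6 bears no hydrogen: its four bonds go to C2, the imine carbon, and the methylene carbon and nitrogen of the three-membered ring. O7 has two single bonds, one to C2 and one to the imine carbon. The four-membered ring opens when C2-C6 breaks. O7-C2 rises to a double bond. At the saddle point three of the four named atoms, H2, C2 and C6, form a ring, and O7 lies outside it. New in the product `[H]/N=C(\[O+:7]=[CH-:2])[C@H:6]1CN1` are the former H2 on C6 and an open chain on the imine carbon, in which O7 carries a formal positive charge and is doubly bonded to C2, which has a formal negative charge and one hydrogen. Measured from the minimum at the reactant end of the path, the two barriers share one level, B3LYP-D3(BJ)/def2-SVP, which also gave geometries and harmonic frequencies; the gas counts as ideal, 1 atm, 298.15 K; in this class one molecule passes through the saddle point. To reach a free energy of activation the electronic barrier is corrected for zero-point energy, for thermal enthalpy and, through minus the temperature times its change, for entropy. In electronic energy the barrier is 85.5 kcal/mol, in free energy 80.8 kcal/mol: this step's correction comes to -4.7 kcal/mol. The entropy term alone comes to -0.5 kcal/mol: a single molecule keeps its translation and nearly all its rotation on the way to the saddle point. 199 steps of the class are counted: their median correction is -4.2 kcal/mol, and four of five run from -6.1 kcal/mol to -3.2 kcal/mol; this step's correction lies inside that range. With only the electronic barrier of a further step in hand: take off 4.2 kcal/mol, keep 1.9 kcal/mol as margin; at least four of five counted steps lay inside. On this step the rule predicts 81.3 kcal/mol, the calculation finds 80.8 kcal/mol, 0.5 kcal/mol away, inside the margin.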